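`CC[C:3]1=[C:9](C(F)(F)F)[O:10][C:6](=[O:7])[C:8]1=[O:4]>>CC[C:3]([C:9](C(F)(F)F)=[O:10])=[C:8]=[O:4].[C-:6]#[O+:7]`

`O=C(C(F)(F)F)[C:3]1=[C:9](C(F)(F)F)[O:10][C:6](=[O:7])[C:8]1=[O:4]>>[O+:7]#[C-:6].O=C(C(F)(F)F)[C:3]([C:9](C(F)(F)F)=[O:10])=[C:8]=[O:4]`

The two reactions shown share their class: either one, taken from left to right as drawn, is a loss of carbon monoxide from a furan-2,3-dione to an alpha-oxoketene.

The ethyl member and the trifluoroacetyl member start from the same five-membered ring: C3, C9, O10, C6 and C8. C3 and C9 share the ring double bond, C9 carries a trifluoromethyl group, O10 is the ring oxygen, and C6 and C8 are carbonyl carbons, with O7 on C6 and O4 on C8. That ring is all that stands on the left-hand side of each reaction. Each right-hand side holds two molecules: carbon monoxide, made of C6 and O7, and an open-chain ketene with C3 at its centre, bonded to C8 and to C9.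

The same two bonds break in both members: O10-C6 and C6-C8. No bond forms between atoms that were unconnected on the left-hand side. Among the bonds that remain, C3-C9 drops to a single bond, O10-C9 rises to a double bond, C8-C3 rises to a double bond, and C6-O7 rises to a triple bond.

The one group changed is the one on C3: the ethyl member has an ethyl group there, the trifluoroacetyl member a trifluoroacetyl group. On both sides it sits directly on an atom whose bonds change: the ring carbon C3 on the left, the ketene carbon C3 on the right. On the right-hand side of the trifluoroacetyl member, C3 therefore bears two trifluoroacetyl groups: the changed group, and the one built from C9 and O10.

Right-hand side less left-hand side, taken between the separate, relaxed molecules of the two sides: that is either member's reaction energy; lower means more negative or less positive, and a lower member is named only where the two differ by more than 1.0 kcal/mol; reactants and products keep the structures optimised at B3LYP-D3(BJ)/def2-SVP, where their harmonic frequencies are computed as well; neither the level nor the medium changes: each number is a reaction energy at B3LYP-D3(BJ)/def2-SVP in the gas phase; free energy is meant at 298.15 K, with each molecule as an ideal gas at 1 atm; one molecule ends as two in both reactions: translation and rotation are gained at the cost of vibration, a gain of entropy that the free energy counts and the electronic energy does not.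

In electronic energy the ethyl member shows a reaction energy of 18.4 kcal/mol, the trifluoroacetyl member one of 13.7 kcal/mol: the trifluoroacetyl member is lower in reaction energy by 4.7 kcal/mol.

For the reaction energy in free energy the calculation returns 2.7 kcal/mol for the ethyl member and -2.8 kcal/mol for the trifluoroacetyl member: a difference of 5.5 kcal/mol, and the trifluoroacetyl member lies lower.

The difference, the trifluoroacetyl member's reaction energy less the ethyl member's, is what a formal exchange would cost or give: the trifluoroacetyl member's reaction forwards together with the ethyl member's backwards.

From electronic energy to free energy, -15.7 kcal/mol is the shift of the ethyl member's reaction energy and -16.5 kcal/mol that of the trifluoroacetyl member's; the difference between the two changes by 0.8 kcal/mol, from -4.7 kcal/mol to -5.5 kcal/mol.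

From 235 reactions of this class 341 pairs were formed and counted: by size, reaction energies shift by 15.7 kcal/mol in the median and differences change by 0.3 kcal/mol; eight in ten differences change by no more than 0.6 kcal/mol; a lower member is named in electronic energy in 196 pairs; in free energy that member stays lower in 188, gives way in none, and the call is too close in 8; this pair was itself counted.

For one more pair from the class, no correction is applied: the difference in electronic energy is taken over in free energy, and eight times out of ten that misses by 0.6 kcal/mol or less; of the 196 ranked pairs the ranking survives in 188; single reaction energies are shifted at least twice as much, 15.7 kcal/mol against 0.3 kcal/mol in the median; what is measured is the change of the kind of energy, not the error of the harmonic treatment.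

The rule, applied to this pair, misses by 0.8 kcal/mol, outside the 0.6 kcal/mol allowed; the trifluoroacetyl member stays the lower member, in electronic energy and in free energy.

How often such an estimate holds was counted on some computed cases of the class; for further cases it may hold less often.

On the same geometries the more reliable ωB97M-V/def2-TZVP gives electronic reaction energies of +11.7 kcal/mol for the ethyl member and +6.3 kcal/mol for the trifluoroacetyl member. In free energy that makes -4.0 kcal/mol for the ethyl member, which is downhill, not uphill.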